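`C/[C:7](=[N:6]\c1ccccc1)[N-:9][N+:5]#[C:2]C1OCCO1`

Does C2-N6 have to be made, and does any bond have to be broken? The drawing settles that: `C/[C:7](=[N:6]\c1ccccc1)[N-:9][N+:5]#[C:2]C1OCCO1>>C[c:7]1[n:6](-c2ccccc2)[c:2](C2OCCO2)[n:5][n:9]1`. Read from left to right, one bond forms, C2-N6, and none breaks. On the left, C2 carries the ring with two oxygens and stands in a triple bond to N5; N5 is joined to N9, N9 to C7, and C7 stands in a double bond to N6, which carries the phenyl group. N5 bears a formal plus charge and N9 a formal minus charge. On the right, C2, N5, N9, C7 and N6 make up a five-membered ring, and the methyl group stays on C7. As drawn, from left to right, this step is a ring closure of an N-imidoyl nitrile imine to a 4H-1,2,4-triazole.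

What has to be known next is how the energies were obtained. The saddle point and the minima on both sides were optimised at B3LYP-D3(BJ)/def2-SVP; every other level here is a single point on those geometries. Unless something else is named, an energy here is an electronic energy at B3LYP-D3(BJ)/def2-SVP in the gas phase and a barrier is counted from the minimum at the reactant end of the path. Three things are open. How far does each other level shift the barrier, and in which direction? What barrier does each level give? What reaction energy does each level give?

Take B3LYP/6-31G(d) to begin with: by how much does it shift the barrier? Set against B3LYP-D3(BJ)/def2-SVP, B3LYP/6-31G(d)//B3LYP-D3(BJ)/def2-SVP moves the barrier, counted from the minimum at the reactant end of the path, by 0.8 kcal/mol: the two values count as about the same; both barriers are in electronic energy in the gas phase. The same question goes to M06-2X/6-311+G(d,p). Set against B3LYP-D3(BJ)/def2-SVP, M06-2X/6-311+G(d,p)//B3LYP-D3(BJ)/def2-SVP moves the barrier, counted from the minimum at the reactant end of the path, by 0.6 kcal/mol: the two values count as about the same; both barriers are in electronic energy in the gas phase. What of PBE0-D3(BJ)/def2-TZVP? Set against B3LYP-D3(BJ)/def2-SVP, PBE0-D3(BJ)/def2-TZVP//B3LYP-D3(BJ)/def2-SVP moves the barrier, counted from the minimum at the reactant end of the path, by 0.1 kcal/mol: the two values count as about the same; both barriers are in electronic energy in the gas phase. And what of ωB97M-V/def2-TZVP? Set against B3LYP-D3(BJ)/def2-SVP, ωB97M-V/def2-TZVP//B3LYP-D3(BJ)/def2-SVP lowers the barrier, counted from the minimum at the reactant end of the path, by 1.1 kcal/mol; both barriers are in electronic energy in the gas phase. That leaves ωB97X-D/def2-TZVP. Set against B3LYP-D3(BJ)/def2-SVP, ωB97X-D/def2-TZVP//B3LYP-D3(BJ)/def2-SVP moves the barrier, counted from the minimum at the reactant end of the path, by 0.2 kcal/mol: the two values count as about the same; both barriers are in electronic energy in the gas phase.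

With the shifts known, what does the barrier itself come to? In the calculation, on the geometries optimised at B3LYP-D3(BJ)/def2-SVP, the saddle point's and those of the minima on both sides, the barrier in electronic energy above the minimum at the reactant end of the path in the gas phase comes to 4.8 kcal/mol at B3LYP-D3(BJ)/def2-SVP, 5.6 kcal/mol at B3LYP/6-31G(d), 5.4 kcal/mol at M06-2X/6-311+G(d,p), 4.7 kcal/mol at PBE0-D3(BJ)/def2-TZVP, 3.7 kcal/mol at ωB97M-V/def2-TZVP and 4.6 kcal/mol at ωB97X-D/def2-TZVP.

The last question concerns the two ends of the path, where C2-N6 stands unformed on one side and closed on the other. What does each level give for that difference? At the geometry's own level the calculation gives a reaction energy of -55.7 kcal/mol between the minima at the two ends of the path, in electronic energy at B3LYP-D3(BJ)/def2-SVP in the gas phase. For the same two minima it has a reaction energy of -54.1 kcal/mol between the minima at the two ends of the path, in electronic energy at B3LYP/6-31G(d)//B3LYP-D3(BJ)/def2-SVP in the gas phase. Then comes a reaction energy of -60.9 kcal/mol between the minima at the two ends of the path, in electronic energy at M06-2X/6-311+G(d,p)//B3LYP-D3(BJ)/def2-SVP in the gas phase. Next stands a reaction energy of -59.6 kcal/mol between the minima at the two ends of the path, in electronic energy at PBE0-D3(BJ)/def2-TZVP//B3LYP-D3(BJ)/def2-SVP in the gas phase. Then come a reaction energy of -63.4 kcal/mol between the minima at the two ends of the path, in electronic energy at ωB97M-V/def2-TZVP//B3LYP-D3(BJ)/def2-SVP in the gas phase and a reaction energy of -61.3 kcal/mol between the minima at the two ends of the path, in electronic energy at ωB97X-D/def2-TZVP//B3LYP-D3(BJ)/def2-SVP in the gas phase.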